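Which bonds does the step `C[S@+:9]([CH2:1][CH:6]=[CH2:3])[CH-:7]Cc1ccccc1>>C[S:9][C@@H:7](Cc1ccccc1)[CH2:3][CH:6]=[CH2:1]` make and break, and what stands at the reacting atoms on each side? C3-C7 has to form and C1-S9 has to break. The step drawn here, read from left to right, is a [2,3]-sigmatropic rearrangement of an allylic sulfonium or ammonium ylide. The reactant is a sulfonium ylide, `[CH2:3]=[CH:6][CH2:1][S@@+:9](C)[CH-:7]Cc1ccccc1`. Its S9 carries the positive charge and holds three carbon groups: a methyl group, an allyl group bound through C1, and C7. C7 carries the negative charge, one hydrogen and a benzyl group. In the allyl group, the methylene C1 is joined to C6, and C6 is double-bonded to the methylene end C3. The product is a neutral thioether, `[CH2:1]=[CH:6][CH2:3][C@H:7](Cc1ccccc1)[S:9]C`. Its S9 holds the methyl group and C7, and C7 holds one hydrogen, the benzyl group, S9 and C3. C3-C6 drops to a single bond and C6-C1 rises to a double bond, with C1 as the new methylene end of the alkene. The reacting atoms C7, S9, C1, C6 and C3 form a ring of five atoms at the transition state. The reactant is drawn with a defined configuration at S9, the product with one at C7. Both levels are run on one set of geometries, from B3LYP-D3(BJ)/def2-SVP; a reaction energy is the difference between the reactant and the product, each at its lowest located minimum; electronic energies in the gas phase are used throughout. This step's reaction energy reads -55.6 kcal/mol at B3LYP-D3(BJ)/def2-SVP and -49.4 kcal/mol at B3LYP-D3(BJ)/def2-TZVP: the reaction energy shifts by +6.2 kcal/mol. Among the 67 steps counted for this class, shifts run from +1.5 kcal/mol to +6.6 kcal/mol in eight cases of ten, with a median of +5.5 kcal/mol; this step, one of those counted, lies inside that span. On a further step of the class, the reaction energy at B3LYP-D3(BJ)/def2-TZVP is estimated as the one at B3LYP-D3(BJ)/def2-SVP plus 5.5 kcal/mol, give or take 4.0 kcal/mol, as far as that span reaches from the median; such a margin covers the move from one level to the other and says nothing of the error left at the second; a margin of more than half the median (4.0 kcal/mol on 5.5 kcal/mol) leaves the sign of the shift settled in eight cases of ten and its size open between +1.5 kcal/mol and +6.6 kcal/mol: what carries over is which way, not how far. Worked on this step, -55.6 kcal/mol plus 5.5 kcal/mol makes -50.1 kcal/mol; at B3LYP-D3(BJ)/def2-TZVP the calculation gives -49.4 kcal/mol; the two values lie 0.7 kcal/mol apart, inside the margin; if the 5.5 kcal/mol is left out, the gap comes to 6.2 kcal/mol.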